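Let us put the reactant on the board, `O=C1C[C@@H:8]2[C@H]1[NH:3]2`, and look at what is joined to what. A ketone sits in a four-membered carbon ring, and two neighbouring carbons of that ring are bridged by a nitrogen, so a three-membered ring with N3 in it is fused onto the four-membered one. C8 is one of the two bridgehead carbons; it carries H8 and is bonded directly to N3, which carries a hydrogen of its own.

Now the product, `O=C1C[C-:8]2[C@H]1[NH2+:3]2`. The skeleton is drawn as it was. What has moved is H8. The bond C8-H8 breaks and the bond N3-H8 forms. As drawn, C8 is left with a formal negative charge and N3, now with two hydrogens, has a formal positive one. The two charged atoms are direct neighbours, still bonded within the small ring.

What does the hydrogen have to do on its way? C8 and N3 are adjacent, so H8 passes from one atom to the one next door, and the reacting atoms C8, H8 and N3 form a ring of three atoms at the transition state. As to where on the path this point lies, the saddle point is central.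

How high is the climb? We need a convention here: energies are given in electronic energy at ωB97M-V/def2-TZVP//B3LYP-D3(BJ)/def2-SVP in the gas phase, unless something else is named, and a barrier is counted from the minimum at the reactant end of the path. For our hydrogen shift the calculation finds a barrier of 65.0 kcal/mol in electronic energy above the minimum at the reactant end of the path at ωB97M-V/def2-TZVP//B3LYP-D3(BJ)/def2-SVP in the gas phase. And where does the charge-separated product end up? The computed path closes with a reaction energy of 49.6 kcal/mol in electronic energy between the minima at the two ends of the path at ωB97M-V/def2-TZVP//B3LYP-D3(BJ)/def2-SVP in the gas phase.

Now we step back and ask what we had in hand before this case was treated: a set of related reactions. By what do they belong with ours, and over which of them do we count?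

The class is defined by the bonds that form and break (N3-H8 forms, and C8-H8 breaks), by one reactant molecule and by the data set of Grambow, Pattanaik and Green, computed anew at B3LYP-D3(BJ)/def2-SVP; nothing else is shared by rule. The numbers of the class are counted over 52 of the reactions of this class from the data set of Grambow, Pattanaik and Green that we have computed anew, drawn by lot, each with a path of our own that joins its two ends.

The anchor we take from that set is a median barrier of the class of 75.6 kcal/mol in electronic energy above the minimum at the reactant end of the path. Toward its bottom edge stands a 10th-percentile barrier of the class of 64.9 kcal/mol. For the energy change across the path the set has a median reaction energy of the class of 51.0 kcal/mol in electronic energy.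

How close does such a card come to our molecule? Here the class card's estimate of 75.8 kcal/mol for the barrier in electronic energy above the minimum at the reactant end of the path at ωB97M-V/def2-TZVP//B3LYP-D3(BJ)/def2-SVP in the gas phase, made without this reaction, came out 10.8 kcal/mol too high. How does the card do when it is tested on its own set? That test yields a mean absolute error of 8.9 kcal/mol for the card's own estimate of the barrier in electronic energy (the median of the other members), each member left out in turn, and for 10% of the members the left-out estimate lies within two kcal/mol of the calculated barrier.

The lengths remain. Where is H8 at the saddle points of the set? For the breaking bond we find a median C8-H8 length of 1.39 Å at the transition states of the class, with a 90th-percentile C8-H8 length of 1.57 Å. For our own reaction, the class card's estimate of 1.18 Å for N3-H8 at the transition state, made without this reaction, came out exactly right, and the class card's estimate of 1.39 Å for C8-H8 at the transition state, made without this reaction, came out 0.01 Å too long. The optimised saddle point itself has 1.18 Å for N3-H8 and 1.38 Å for C8-H8 at the transition state.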